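`[CoH:5]<-1(<-[C-]#[O+])(<-[C-]#[O+])(<-[P:4](C)(C)C)<-[CH:3](CSc2sc(NC(=S)Nc3cc(C(F)(F)F)c(cc3)Cl)nn2)=[CH2:1]1`

The thiadiazole ring, its thiourea and the aryl ring carrying chlorine and trifluoromethyl stay the same on both sides of the step, as does the thioether arm that carries them on C3.

`[CoH:5]<-1(<-[C-]#[O+])(<-[C-]#[O+])(<-[P:4](C)(C)C)<-[CH:3](CSc2sc(NC(=S)Nc3cc(C(F)(F)F)c(cc3)Cl)nn2)=[CH2:1]1>>[Co:5](<-[C-]#[O+])(<-[C-]#[O+])([CH2:1][CH2:3]CSc1nnc(NC(=S)Nc2cc(c(cc2)Cl)C(F)(F)F)s1)<-[P:4](C)(C)C`

As drawn, the step is an insertion of an alkene into a cobalt-hydrogen bond that gives the linear alkyl. What sits on the metal? The ligands on Co5 at the start include trimethylphosphine and two carbon monoxide ligands, together with the hydride H5 and the alkene C3-C1 held side on. The alkene starts lined up with the bond from Co5 to H5. On Co5, P4 starts beside H5, and at the end it still stands beside H5. Which bonds change? C3-H5 forms while Co5-H5 and Co5-C3 turn into an agostic contact, and C1 stays on Co5 as the alkyl carbon. Behind both energies and geometries stands OrbMol v2 (a neural network potential); OrbMol v2 imitates ωB97M-V/def2-TZVPD, and a small network taught at that level on similar steps corrected geometries and energies alike. The complex was computed as a singlet throughout.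

The forecaster had the drawing, the kind of step, the method and a note on the starting form, but no number. The forecaster reasoned that the cobalt started saturated and that insertion would leave it short of electrons, with an unsaturated alkyl as the product. It judged that the new C3-H5 bond and the bond from Co5 to C1 would nearly pay for the lost Co5-H5 bond and the hold on the alkene, and it expected a further gain from the pi bond turning into sigma bonds and from a beta hydrogen or the thioether sulfur partly refilling the vacant site. The forecaster expected a moderately downhill step. It reasoned that little reorganisation was needed and that hydrogen migrates easily, its spherical orbital bonding in different directions at once. It judged that the donating phosphine enriched the hydride and held the alkene firmly, that the carbon monoxides kept the metal poor enough in electrons to activate the alkene, that placing hydrogen on the substituted carbon C3 added a minor cost as the thioether arm had to bend, and that the remote heteroaryl tail mattered little, and it settled on a low barrier. It expected a somewhat early saddle point resembling an agostic structure, with H5 still near the metal, Co5-H5 stretched only slightly and C3-H5 still long.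

Barriers are counted from the starting minimum, as gas-phase electronic energy. For the forward step the calculation gives a 2.9 kcal/mol barrier. The barrier rests on one starting conformer. Set against this, the forecast of 9.0 kcal/mol for the barrier proved 6.1 kcal/mol too high. How does the energy of the whole step come out? The end lies 3.7 kcal/mol below the start, and for the end minus the start the forecast stood at -7.0 kcal/mol, 3.3 kcal/mol too low. One barrier of the step, forward or back, is near the error of the method, and electronic energies contain no zero-point energy, and a hydrogen moves in this step. What happens to the hydrogen on its way across? At the transition state C3-H5 is 1.62 Å, at the end 1.17 Å, and for C3-H5 at the transition state the guess, 1.62 Å, equals what was computed. Co5-H5 goes from 1.48 Å through 1.51 Å at the saddle to 1.73 Å, and the guess for Co5-H5 in the transition structure, 1.57 Å, lay 0.06 Å too long. What does the metal do with C3 and C1? At the start Co5-C3 is 2.23 Å, at the saddle point 2.13 Å, at the end 2.22 Å, and at the saddle point Co5-C1 is 2.05 Å, at the end 1.96 Å. Inside the former alkene, at the transition state C3-C1 measures 1.41 Å; it is 1.37 Å at the start and 1.50 Å at the end. Co5-P4 reads 2.20 Å at the saddle point, against 2.17 Å at the start and 2.23 Å at the end, and at the transition state the angle C1-Co5-H5 comes to 88°. At the end H5 and C3 are held by Co5 in an agostic contact, which the drawing does not show. What lies outside this calculation? Forms with the ligands rearranged were not computed, and no other reactive group of the molecule was tested. The calculation did not choose which carbon ends on cobalt; the drawing set it.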